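Start at the reactant end of the path, before any bond has started to change. The molecule there is an open chain of six carbons with three double bonds, hung on a cyclic acetal: `[CH2:9]=[CH:4]/[CH:3]=[CH:5]\[CH:8]=[CH:2]\C1OCCO1`. Going along the chain from the acetal, the atoms run C2, C8, C5, C3, C4, C9. The double bonds are C8-C2, C3-C5 and C9-C4, and the single bonds linking them are C5-C8 and C4-C3. Note the drawn geometry of the double bonds: C3-C5 is cis, with C8 and C4 on the same side of it, and C8-C2 is trans, with the acetal carbon and C5 on opposite sides. The whole step as drawn: `C1COC(/[CH:2]=[CH:8]/[CH:5]=[CH:3]\[CH:4]=[CH2:9])O1>>C1COC([C@H:2]2[CH2:9][CH:4]=[CH:3][CH:5]=[CH:8]2)O1`. As drawn, from left to right, this step is a 6 pi electrocyclic ring closure.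

Now the account, atom by atom. C9-C2 forms, joining the two ends of the chain. Nothing breaks in this step. C8-C2, C3-C5 and C9-C4 each drop to a single bond, while C5-C8 and C4-C3 each rise to a double bond. Three double bonds go in and two come out, and the new single bond closes the ring. The product is a cyclohexadiene, `[CH:3]1=[CH:4][CH2:9][C@H:2](C2OCCO2)[CH:8]=[CH:5]1`. Its carbocycle is six-membered, and its two double bonds are conjugated. Going round it, the atoms run C2, C9, C4, C3, C5, C8 and back to C2.

What sits on the reacting atoms? C9 carries two hydrogens and no other group: a bare methylene end in the reactant, and a methylene in the product ring. C2 carries one hydrogen and the acetal carbon. That acetal carbon is bonded to two ring oxygens and one hydrogen, directly next to the reacting chain. Its five-membered ring, with two oxygens and two methylene groups, has no bond on the list of changes. C8, C5, C3 and C4 each carry one hydrogen and nothing else. The new bond therefore joins a carbon bearing the acetal to an unsubstituted end. C2 starts as an alkene carbon and ends as a saturated carbon with four different neighbours: hydrogen, the acetal carbon, C8 and C9. The drawn product has one configuration at that centre.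

Energies are electronic, at B3LYP-D3(BJ)/def2-SVP in the gas phase, counted from the minimum at the reactant end of the path; how far a bond has come means the share made of its change in Wiberg bond order between the path's two ends. This step's barrier is 18.6 kcal/mol and its reaction energy -25.5 kcal/mol. At the saddle point C9-C2 measures 2.27 Å (bond order 0.41). 40%: so far the forming bond has come at the saddle point; over 174 steps of the class, computed alike, the median is 40%, and the middle eight tenths run from 37% to 41%: this step lies at that median. Up to a reaction energy of -22.7 kcal/mol, their median, these steps make up the more downhill half, with saddle points at a median of 41%; the other half at 39%: in this class the two halves do not part clearly; this step is of the more downhill half. Three classes, computed alike and ordered by their median reaction energies, each with that median and, behind it, the median of how far the bonds have come at its saddle points: a 1,3-dipolar cycloaddition of a sulfine (a thiocarbonyl oxide) to an alkyne, 405 steps: -57.5 kcal/mol, 30%; this step's class, 174 steps: -22.7 kcal/mol, 40%; a [1,7]-sigmatropic hydrogen shift, 67 steps: -3.7 kcal/mol, 49%. At the more reliable ωB97M-V/def2-TZVP the median reaction energy for the 1,3-dipolar cycloaddition of a sulfine to an alkyne would be about -50 kcal/mol in place of -57.5 kcal/mol.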